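We begin with what the forecaster had in front of it: the two structures, the bonds that change, the level, the medium and the question asked, and no number of any kind from the calculation. Let us draw the same thing on the board. The step is `C[N-:5][N+:2]#[C:9]C(F)(F)F.CC(=O)N(C)C[C:6]#[CH:8]>>CC(=O)N(C)C[c:6]1[c:9](C(F)(F)F)[n:2][n:5](C)[cH:8]1`. As drawn, from left to right, this step is a 1,3-dipolar cycloaddition of a nitrile imine to an alkyne. Partner A is `C[N-:5][N+:2]#[C:9]C(F)(F)F`, which bears N2, N5 and C9, and partner B is `[CH:8]#[C:6]CN(C)C(C)=O`, which bears C6 and C8.

Reading the labels, C9 carries the trifluoromethyl group and N5 carries a methyl group, with N2 between them. On the alkyne, C6 carries the methylene group bound to the amide nitrogen, and C8 is the terminal carbon with its hydrogen. Two bonds form, C9-C6 and N5-C8, and the drawn product has a ring of five atoms: C6, C9, N2, N5 and C8.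

The forecaster reasoned that the trifluoromethyl group should pull electron density out of the dipole and leave C9 electrophilic. It expected bond formation at C9 to be favoured for that reason, with C9-C6 the more developed of the two forming bonds and N5-C8 trailing it. The forecaster judged this orientation to be the less favoured of the two possible ones, since C9 would meet the alkyne carbon that carries the substituent. It expected that to push the barrier upward, though a reactive dipole should keep the step accessible. The forecaster thought the cost would come from lost pi bonding, from bending the linear dipole and the alkyne, and from an imperfect orbital match between the partners. The forecaster concluded with one figure for the barrier above the complex and one length for each forming bond. The forecaster expected an early transition state because the step should be strongly exothermic, with both forming bonds still long and the partners only slightly bent.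

Now we turn to the calculation. Before any energy goes on the board we fix the convention: what follows is electronic energy at ωB97M-V/def2-TZVP on geometries from B3LYP-D3(BJ)/def2-SVP in the gas phase, with each barrier counted from the complex of the two partners, wherever nothing else is named. The path runs in one stage.

Two barriers belong on the board. The first, in the calculation, is a barrier of 2.0 kcal/mol at B3LYP-D3(BJ)/def2-SVP in the gas phase, in electronic energy, above the separated molecules. The second, the one we keep in view, comes out as a barrier of 11.5 kcal/mol at ωB97M-V/def2-TZVP//B3LYP-D3(BJ)/def2-SVP in the gas phase, in electronic energy, above the complex of the two partners. The blind forecast of 14.5 kcal/mol for the barrier in electronic energy above the complex of the two partners at ωB97M-V/def2-TZVP//B3LYP-D3(BJ)/def2-SVP in the gas phase proved 3.0 kcal/mol too high. The other end of the path comes next, with a reaction energy of -114.8 kcal/mol at ωB97M-V/def2-TZVP//B3LYP-D3(BJ)/def2-SVP in the gas phase, in electronic energy, between the minima at the two ends of the path.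

Now we look at the geometry of the saddle point, one forming bond at a time. The optimised structure has a C9-C6 distance of 2.35 Å at the transition state. The forecast of 2.22 Å for C9-C6 proved 0.13 Å too short, which counts as a hit. On the other side of the ring, the same structure has an N5-C8 distance of 2.45 Å. The forecast of 2.42 Å for N5-C8 proved 0.03 Å too short, which counts as a hit. For scale, the closed ring carries a C9-C6 distance of 1.42 Å at the product end of the path and an N5-C8 distance of 1.36 Å.

What moves at that point? The computed saddle point has a single imaginary frequency of 298i cm-1. C9-C6 makes up 57% of the stretching of the two forming bonds in the imaginary mode, and N5-C8 makes up 43% of the stretching of the two forming bonds in the imaginary mode.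

What do the two partners pay to reach this geometry? The electronic distortion energy of partner A at B3LYP-D3(BJ)/def2-SVP in the gas phase, 9.9 kcal/mol, is larger than that of partner B, 4.4 kcal/mol. Against that stands an electronic interaction energy of -12.4 kcal/mol between the two distorted partners at the transition state at B3LYP-D3(BJ)/def2-SVP in the gas phase.

One question remains on the board, and it needs a convention of its own: bond orders are Wiberg bond orders in the IAO basis and charges are IAO charges, at B3LYP-D3(BJ)/def2-SVP. With that in place we ask how far the bonds have come. Among the forming bonds, the calculation finds that the bond order of C9-C6 at the transition state, 0.21, and that of N5-C8, 0.18, are about the same. Among the bonds already drawn in the partners, the same structure shows an N2-N5 bond order of 1.55 at the transition state, a C9-N2 bond order of 2.01 and a C6-C8 bond order of 2.65. Expressed as progress, C9-C6 has covered 16% of the way to its product bond order, and N5-C8 has covered 14% of the way to its product bond order. Taking the pair, the two forming bonds have made 15% of their change in bond order on average, and C9-C6 and N5-C8 are about equally far along at the transition state. The blind forecast that the transition state would be early holds: the transition state is early.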